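As drawn, `CCOC(=O)[C:4]#[N+:9][O-:6]` carries an ethyl ester group on C4, the carbon end of a linear unit of three atoms, C4, N9 and O6; N9 has a formal positive charge and O6 a formal negative one. Its partner, `C/[CH:8]=[CH:1]/C=O`, is an alkene with a methyl group on C8 and an aldehyde group on C1. The product, `CCOC(=O)[C:4]1=[N:9][O:6][C@H:1](C=O)[C@H:8]1C`, holds a ring of five atoms in which the ester group still stands on C4, the methyl group on C8 and the aldehyde group on C1.

Reading from one side of the equation to the other, two bonds form: C4-C8 is a new bond, and O6-C1 is a new bond. The drawn triple bond C4-N9 becomes a double bond, and C8-C1 drops to a single bond. At the saddle point the reacting atoms form a ring of five atoms. The saddle point and the minima on both sides were optimised at B3LYP-D3(BJ)/def2-SVP; every other level named below is a single point on those structures.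

Two questions are open. By how much does the barrier of this one step differ when the energy is taken at another level? And what does the dispersion term contribute at the geometry's own level?

A convention is needed before any energy: barriers are counted from the separated molecules; unless something else is named they are given in electronic energy, in the gas phase, at B3LYP-D3(BJ)/def2-SVP.

The shifts come first. For the first of the other levels, in electronic energy in the gas phase, the change from B3LYP-D3(BJ)/def2-SVP to B3LYP/6-31G(d)//B3LYP-D3(BJ)/def2-SVP raises the barrier, counted from the separated molecules, by 6.9 kcal/mol. For the second, in electronic energy in the gas phase, the change from B3LYP-D3(BJ)/def2-SVP to M06-2X/6-31G(d)//B3LYP-D3(BJ)/def2-SVP raises the barrier, counted from the separated molecules, by 3.9 kcal/mol. The dispersion term can be set apart: at B3LYP-D3(BJ)/def2-SVP, in electronic energy, the D3(BJ) dispersion term lowers the barrier, counted from the separated molecules, by 7.8 kcal/mol.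

Now the barriers themselves. The optimisation level yields a barrier of 5.6 kcal/mol in electronic energy above the separated molecules at B3LYP-D3(BJ)/def2-SVP in the gas phase. The single point without the dispersion term and in the other basis set has a barrier of 12.5 kcal/mol in electronic energy above the separated molecules at B3LYP/6-31G(d)//B3LYP-D3(BJ)/def2-SVP in the gas phase. On the same structures, the calculation finds a barrier of 9.5 kcal/mol in electronic energy above the separated molecules at M06-2X/6-31G(d)//B3LYP-D3(BJ)/def2-SVP in the gas phase. With the dispersion term left out and the basis set kept, the result is a barrier of 13.5 kcal/mol in electronic energy above the separated molecules at B3LYP/def2-SVP//B3LYP-D3(BJ)/def2-SVP in the gas phase.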